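`C[CH:5]=[N+:4]=[N-:7].C[C:6]#[C:3]C(F)(F)F>>C[C@H:5]1[N:4]=[N:7][C:3](C(F)(F)F)=[C:6]1C`

`C[CH:5]=[N+:4]=[N-:7].C[C:6]#[C:3]CO>>C[C@@H:5]1[N:4]=[N:7][C:3](CO)=[C:6]1C`

One class holds both reactions shown: taken from left to right as drawn, either one is a 1,3-dipolar cycloaddition of a diazo compound to an alkyne.

The single change between the two structures is the group on C3: a trifluoromethyl group in the trifluoromethyl member, a hydroxymethyl group in the hydroxymethyl member. The left-hand side of each reaction holds two separate molecules. One is the diazo compound, common to both members: C5 carries a methyl group and a hydrogen and is doubly bonded to N4, which bears a formal positive charge, and N4 is bonded to the terminal N7, which bears a formal negative charge. The other is an alkyne with a triple bond between C6 and C3, and C6 carries a methyl group. The right-hand side of each reaction is one neutral molecule, a ring of five atoms running C5, N4, N7, C3, C6. Two bonds are new, the single bonds C5-C6 and N7-C3. C5-N4 drops to a single bond, and C6-C3 drops to a double bond; none of the connections on the left-hand side is gone. On each side the changed group sits directly on C3, an atom whose bonds change.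

Lower means more negative or less positive, and a lower member is named only where the two differ by more than 1.0 kcal/mol; in the solvent model no structure is relaxed again: reactants and products stand as optimised in the gas phase; the level B3LYP-D3(BJ)/def2-SVP and electronic energy are common to the four reaction energies; for both members the reaction energy is taken between the separate, relaxed molecules of the two sides, right-hand side less left-hand side. In the gas phase the reaction energy of the trifluoromethyl member is -57.0 kcal/mol and that of the hydroxymethyl member -57.1 kcal/mol: too close to call, the difference being 0.1 kcal/mol. In a conductor-like polarizable continuum model of acetonitrile, -59.2 kcal/mol is computed as the reaction energy of the trifluoromethyl member, -57.4 kcal/mol as that of the hydroxymethyl member; the two differ by 1.8 kcal/mol, with the trifluoromethyl member the lower. Subtracting the trifluoromethyl member's reaction energy from the hydroxymethyl member's gives the energy of a formal exchange: the hydroxymethyl member's reaction forwards, the trifluoromethyl member's backwards. The step from the gas phase to the conductor-like model of acetonitrile changes the reaction energy of the trifluoromethyl member by -2.2 kcal/mol and that of the hydroxymethyl member by -0.3 kcal/mol; the difference between the two changes by 1.9 kcal/mol, from -0.1 kcal/mol to +1.8 kcal/mol. Within the class (329 counted pairs from 315 reactions), by size, reaction energies shift by 1.0 kcal/mol in the median and differences change by 0.6 kcal/mol; eight in ten differences change by no more than 1.6 kcal/mol; a lower member can be named in the gas phase in 261 pairs: in the conductor-like model of acetonitrile the same member is lower in 227, the other in none, and the call is too close in 34; this pair is one of the pairs counted for the class. On a further pair from this class, the difference in the gas phase is kept as the estimate in the conductor-like model of acetonitrile, with 1.6 kcal/mol either way covering eight cases out of ten; of the 261 ranked pairs the ranking survives in 227; for a single reaction energy the median shift is 1.0 kcal/mol: above a difference's 0.6 kcal/mol, yet under twice that; the accuracy of the continuum model is not what these counts test. For this pair the rule is off by 1.9 kcal/mol, a miss outside the 1.6 kcal/mol that covers eight pairs in ten; in the gas phase no lower member can be named, while in the conductor-like model of acetonitrile the trifluoromethyl member lies lower.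

How often such an estimate holds was counted on some computed cases of the class; for further cases it may hold less often.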